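Student: Here is the step, `C/[CH:3]=[N:7]/[N:5]=[N:2]\O>>C[CH:3]1[N:2](O)[N:5]=[N:7]1`. How high is its barrier, and what does its transition state look like?

Tutor: On seeing these structures, the forecaster thought of a ring closure of a conjugated chain, with the two ends of the chain joining each other. Let us check what that means by reading the drawing slowly, from one end to the other. C3 carries the methyl group and has a double bond to N7. N7 is joined by a single bond to N5, and N5 has a double bond to N2, which carries the hydroxyl group. C3 and N2 are the two ends, so joining them closes a ring of four atoms, three of them nitrogen. In the product, C3-N2 forms, C3-N7 drops to a single bond, N5-N7 rises to a double bond and N2-N5 drops to a single bond.

Now follow the forecaster's thinking from there. The forecaster reasoned that such a ring would be a costly thing to build, with the lone pairs of three nitrogens forced close to one another. It reasoned that the open chain would give up its conjugation before any new bond could pay that back. The forecaster judged that help from the lone pairs and the hydroxyl oxygen would leave that cost in place, and it inferred its barrier from that penalty. The forecaster concluded that the transition state should look like the ring more than the chain, and that it would be late on the path. The forecaster expected the forming C3-N2 bond to be short there already, shorter than in an easy ring closure.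

That leaves three things to compare with the calculation: the distance across the closing ring, the barrier and the position of the transition state on the path. We will take them one at a time, beginning with the distance. The optimised structure has a C3-N2 distance of 2.09 Å at the transition state. The forecast of 1.92 Å for C3-N2 came out 0.17 Å too short. The same two atoms end up with a C3-N2 distance of 1.50 Å at the product end of the path.

Now the height of the climb, and here one convention applies: unless something else is named, an energy here is an electronic energy at ωB97M-V/def2-TZVP on geometries from B3LYP-D3(BJ)/def2-SVP in the gas phase, and a barrier is counted from the minimum at the reactant end of the path. With the saddle point and the minima on both sides kept as optimised at B3LYP-D3(BJ)/def2-SVP, the barrier in electronic energy above the minimum at the reactant end of the path in the gas phase comes to 69.4 kcal/mol at B3LYP-D3(BJ)/def2-SVP, 69.5 kcal/mol at M06-2X/def2-TZVP and 67.3 kcal/mol at ωB97M-V/def2-TZVP. The blind forecast of 39.0 kcal/mol for the barrier in electronic energy above the minimum at the reactant end of the path at ωB97M-V/def2-TZVP//B3LYP-D3(BJ)/def2-SVP in the gas phase came out 28.3 kcal/mol too low.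

Look next at the far end of the path. From the chain to the ring, the calculation gives a reaction energy of 18.3 kcal/mol in electronic energy between the minima at the two ends of the path at ωB97M-V/def2-TZVP//B3LYP-D3(BJ)/def2-SVP in the gas phase.

What remains is the question of how far along the path the transition state stands, and for that we need charges and bonds. A word on the terms: bond orders are Wiberg bond orders in the IAO basis and charges are IAO charges, at B3LYP-D3(BJ)/def2-SVP. Take the charges in pairs, each atom beside itself. The carbon end of the chain has a charge of 0.05 e on C3 at the reactant end of the path and a charge of 0.04 e on C3 at the transition state. The nitrogen end has a charge of 0.02 e on N2 at the reactant end of the path and a charge of -0.11 e on N2 at the transition state.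

Then come the bonds, beginning with the new one. The computed structure shows a C3-N2 bond order of 0.54, and C3-N2 has covered 56% of the way to its product bond order. The other three bonds of the ring show a C3-N7 bond order of 1.26, an N5-N7 bond order of 1.71 and an N2-N5 bond order of 1.22. As for the timing of these changes, along the path the bonds change in one stage. And for where all this places the saddle point on the path, the blind forecast that the transition state would be late does not hold: the transition state is central.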